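`CC[C:3](=O)[O:7]/[CH:2]=[N:6]/c1cccnc1`

The carbonyl carbon C3 carries an ethyl group and is joined through O7 to C2, a carbon with one hydrogen. C2 is double-bonded to N6, and N6 bears a pyridine ring. The step as drawn is `CC[C:3](=O)[O:7]/[CH:2]=[N:6]/c1cccnc1>>CC[C:3](=O)[N:6](c1cccnc1)[CH:2]=[O:7]`. In the product, N6 holds the pyridine ring, C3 and C2, and C2 has become the carbon of a formyl group. The bond N6-C3 forms and O7-C3 breaks. C2-O7 rises to a double bond, and C2-N6 drops to a single bond.

As drawn, from left to right, this step is a Mumm rearrangement.

The saddle point and the minima on both sides were optimised at B3LYP-D3(BJ)/def2-SVP in the gas phase, and every other level here is a single point on those structures. How high is the barrier for this step, and how far does the number differ from level to level?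

Unless something else is named, an energy here is an electronic energy at B3LYP-D3(BJ)/def2-SVP in the gas phase and a barrier is counted from the reactant at its lowest located minimum. Take the dispersion term of the geometry's own level as the opening case. At B3LYP-D3(BJ)/def2-SVP, in electronic energy, the D3(BJ) dispersion term lowers the barrier, counted from the reactant at its lowest located minimum, by 2.9 kcal/mol. Two of the other levels share a basis set that differs from the geometry's own. For the first of these, in electronic energy in the gas phase, the change from B3LYP-D3(BJ)/def2-SVP to B3LYP/6-31G(d)//B3LYP-D3(BJ)/def2-SVP raises the barrier, counted from the reactant at its lowest located minimum, by 2.4 kcal/mol. For the second, in electronic energy in the gas phase, the change from B3LYP-D3(BJ)/def2-SVP to M06-2X/6-31G(d)//B3LYP-D3(BJ)/def2-SVP raises the barrier, counted from the reactant at its lowest located minimum, by 5.6 kcal/mol. The remaining level keeps the geometry's basis set and has another functional. Here, in electronic energy in the gas phase, the change from B3LYP-D3(BJ)/def2-SVP to ωB97X-D/def2-SVP//B3LYP-D3(BJ)/def2-SVP raises the barrier, counted from the reactant at its lowest located minimum, by 2.9 kcal/mol.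

What are the barriers themselves? The starting value for this saddle point is a 22.1 kcal/mol barrier above the reactant at its lowest located minimum, in electronic energy at B3LYP-D3(BJ)/def2-SVP in the gas phase. With the dispersion term removed, the calculation yields a 25.0 kcal/mol barrier above the reactant at its lowest located minimum, in electronic energy at B3LYP/def2-SVP//B3LYP-D3(BJ)/def2-SVP in the gas phase. The first of the two levels with the shared basis set assigns a 24.5 kcal/mol barrier above the reactant at its lowest located minimum, in electronic energy at B3LYP/6-31G(d)//B3LYP-D3(BJ)/def2-SVP in the gas phase. The second assigns a 27.7 kcal/mol barrier above the reactant at its lowest located minimum, in electronic energy at M06-2X/6-31G(d)//B3LYP-D3(BJ)/def2-SVP in the gas phase. The remaining level assigns a 25.0 kcal/mol barrier above the reactant at its lowest located minimum, in electronic energy at ωB97X-D/def2-SVP//B3LYP-D3(BJ)/def2-SVP in the gas phase.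

How do the two ends of the step compare? In the same order, the first entry is a reaction energy of -12.8 kcal/mol between the reactant and the product, each at its lowest located minimum, in electronic energy at B3LYP-D3(BJ)/def2-SVP in the gas phase. With the dispersion term removed, the entry is a reaction energy of -9.2 kcal/mol between the reactant and the product, each at its lowest located minimum, in electronic energy at B3LYP/def2-SVP//B3LYP-D3(BJ)/def2-SVP in the gas phase. The shared basis set brings a reaction energy of -7.9 kcal/mol between the reactant and the product, each at its lowest located minimum, in electronic energy at B3LYP/6-31G(d)//B3LYP-D3(BJ)/def2-SVP in the gas phase, and then a reaction energy of -10.2 kcal/mol between the reactant and the product, each at its lowest located minimum, in electronic energy at M06-2X/6-31G(d)//B3LYP-D3(BJ)/def2-SVP in the gas phase. The remaining level brings a reaction energy of -14.5 kcal/mol between the reactant and the product, each at its lowest located minimum, in electronic energy at ωB97X-D/def2-SVP//B3LYP-D3(BJ)/def2-SVP in the gas phase.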